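`CO[C:4]1=[C:3](C2OCCO2)[CH2:2][N:5]=[N:7][CH2:1]1`

What are the two sides of this step, and how does its reaction energy come out? Next to the methylene carbons C1 and C2 stand the alkene carbons C4 and C3; a methoxy group sits on C4, and C3 carries a five-membered ring with two oxygen atoms, joined through the carbon between them. The step as drawn is `CO[C:4]1=[C:3](C2OCCO2)[CH2:2][N:5]=[N:7][CH2:1]1>>CO[C:4]([C:3](C1OCCO1)=[CH2:2])=[CH2:1].[N:5]#[N:7]`. As drawn, from left to right, this step is a retro-Diels-Alder loss of dinitrogen from a 3,6-dihydropyridazine to a diene. The reactant `CO[C:4]1=[C:3](C2OCCO2)[CH2:2][N:5]=[N:7][CH2:1]1` is built around a six-membered ring of four carbons and two nitrogens, with C1 bonded to N7 and C2 bonded to N5. That ring holds two double bonds, C3-C4 and N7-N5, which are linked on each side through one methylene carbon. The product side holds two molecules. One is the open-chain diene `[CH2:1]=[C:4](OC)[C:3](=[CH2:2])C1OCCO1`, with C1 and C2 as its methylene ends. The other is dinitrogen `[N:5]#[N:7]`, made up of N5 and N7. Both carbon-nitrogen bonds of the ring are gone: C2-N5 breaks, and C1-N7 breaks. The product side has no bond between atoms that were unbonded in the reactant. The remaining changes lie in bonds present on both sides. C2-C3 rises to a double bond, and C4-C1 rises to a double bond. C3-C4 drops to a single bond. N7-N5 rises to a triple bond. Everything here is at B3LYP-D3(BJ)/def2-SVP in the gas phase, the geometries and harmonic frequencies too; each reaction energy is the difference between the separate, relaxed molecules of the two sides: what the product side has, less what the reactant side has; throughout this class one molecule becomes two; free energies are for ideal gases at 298.15 K, each species at 1 atm. In electronic energy the reaction energy is -33.9 kcal/mol, in free energy -47.2 kcal/mol: this step's correction comes to -13.3 kcal/mol. By itself the entropy term is -11.1 kcal/mol: each of the two products has translation and rotation of its own, where the one reactant had a single share; the remaining -2.2 kcal/mol of the correction comes from zero-point energy and thermal enthalpy. Across all classes, over 8,144 computed steps in which one molecule becomes two (none larger than 24 non-hydrogen atoms), -15.1 kcal/mol is the median correction, and from -17.1 kcal/mol to -13.3 kcal/mol lie four in five; for a similar step of a class not counted here: take 15.1 kcal/mol off its electronic reaction energy; margin 2.0 kcal/mol. The margin is too narrow for some kinds of splitting, though, which take off about 18 kcal/mol. Narrowed to this class (345 counted steps) the median correction is -14.8 kcal/mol and four in five fall between -15.4 kcal/mol and -14.1 kcal/mol; this step lies over that range. The finer rule puts the reaction energy in free energy of a further step of the class at its electronic reaction energy less 14.8 kcal/mol, margin 0.7 kcal/mol, that range's farthest reach from its median; the two margins come from how far the corrections scatter; the error of the level itself is in neither. Worked on this step, the rule by the count of molecules gives -49.0 kcal/mol; computed: -47.2 kcal/mol; 1.8 kcal/mol apart, inside the count's margin of 2.0 kcal/mol. With the class known, -33.9 kcal/mol less 14.8 kcal/mol comes to -48.7 kcal/mol, which leaves 1.5 kcal/mol to the computed -47.2 kcal/mol, outside the class's margin of 0.7 kcal/mol; here the class's rule comes nearer. B3LYP-D3(BJ)/def2-SVP puts this step's electronic reaction energy too high: on the same geometries ωB97M-V/def2-TZVP gives -39.1 kcal/mol.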